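`C[n:6]1[n:2][n:1][c:4](-c2ccc(-c3cccc(C(F)(F)F)c3)o2)[n:5]1`

Which bonds change in this tetrazole, and what does the calculation give for the barrier of the step? The tetrazole carries a methyl group on N6 and a furan ring on C4, and the far side of that furan bears a phenyl ring with a trifluoromethyl group in the meta position: `C[n:6]1[n:2][n:1][c:4](-c2ccc(-c3cccc(C(F)(F)F)c3)o2)[n:5]1>>C[N-:6][N+:5]#[C:4]c1ccc(-c2cccc(C(F)(F)F)c2)o1.[N:2]#[N:1]`.

The step drawn here, read from left to right, is a loss of dinitrogen from a 2-substituted tetrazole to a nitrile imine.

The tetrazole ring has five members, four nitrogens and one carbon, joined in the drawn order N6, N2, N1, C4, N5. N6 is the ring nitrogen that bears the methyl group, and N5 is the ring nitrogen bonded to both N6 and C4. C4 holds no hydrogen: its three neighbours are N1, N5 and a furan carbon next to the furan oxygen. N1 and N2 carry no substituent. Two ring bonds break, C4-N1 and N6-N2. With both bonds broken, N1 and N2 have only each other as partners, and they leave as a separate molecule with a triple bond between them. The other product is an open chain that runs from the methyl group through N6, N5 and C4 to the furan. N6 carries a formal negative charge in this chain and N5 a formal positive charge. C4-N5 is drawn there as a triple bond, and N5-N6 as a single bond.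

Each barrier stands above the reactant at its lowest located minimum; one level serves throughout, B3LYP-D3(BJ)/def2-SVP, and the energies are electronic; the structures are the gas-phase ones throughout, and a solvent model is laid on them in single-point calculations. For this step a barrier of 47.1 kcal/mol in a conductor-like polarizable continuum model of acetonitrile stands beside one of 48.2 kcal/mol in the SMD (solvation model based on density) continuum model of acetonitrile: the change of model shifts the barrier by +1.1 kcal/mol. With 274 steps of this class counted, the shift of the barrier has +1.1 kcal/mol as its median and +0.7 kcal/mol to +1.3 kcal/mol as the span of eight in ten; this step belongs to those counted and lies within that span. When a further step of the class is taken up, its barrier in the conductor-like model of acetonitrile plus 1.1 kcal/mol stands for the one in the SMD model of acetonitrile; the margin that goes with the estimate is 0.4 kcal/mol, the span's greatest distance from the median; the margin is as wide as the shift scatters in the class and says nothing of a model's accuracy. Put to this step, the rule gives 47.1 kcal/mol plus 1.1 kcal/mol, or 48.2 kcal/mol: to the tenth the barrier computed in the SMD model of acetonitrile; with nothing added the gap would be 1.1 kcal/mol.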